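`O=c1o[cH:1][cH:2][cH:3][cH:7]1.Fc1c(F)c(F)c([CH:6]=[CH2:5])c(F)c1F>>O=C1O[C@H:1]2[CH:2]=[CH:3][C@@H:7]1[CH2:5][C@H:6]2c1c(F)c(F)c(F)c(F)c1F`

`O=c1o[cH:1][cH:2][cH:3][cH:7]1.N#Cc1ccc([CH:6]=[CH2:5])cc1>>N#Cc1ccc([C@@H:6]2[C@@H:1]3OC(=O)[C@@H:7]([CH:3]=[CH:2]3)[CH2:5]2)cc1`

Each of the two reactions drawn here, read from left to right, is a Diels-Alder reaction of a 2-pyrone with an alkene.

The pentafluorophenyl member and the 4-cyanophenyl member share one diene partner, the pyrone. This molecule is a six-membered cyclic ester: a ring oxygen and a carbonyl carbon, joined through the four carbons C1, C2, C3 and C7. C1 is bonded to the ring oxygen and C7 to the carbonyl carbon, and these two atoms are the ends of the diene. The partner in each member is an alkene with C5 as its methylene end and C6 as the carbon that carries an aryl ring.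

In both members, two bonds form: C7-C5 and C1-C6. No bond breaks as drawn. C5-C6, C2-C1 and C7-C3 each drop to a single bond, and C3-C2 rises to a double bond.

The one group that is changed stands on C6, an atom that gains a bond. In the pentafluorophenyl member it is a benzene ring with five fluorine atoms, one on every ring carbon apart from the carbon bonded to C6. In the 4-cyanophenyl member it is a benzene ring with a cyano group on the ring carbon opposite that attachment.

Each product is a bridged bicycle with C1 and C7 as its bridgeheads. Three bridges of two atoms link them: the ring oxygen with the carbonyl carbon, C2 with C3, and C6 with C5. The aryl ring stays on C6.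

Two barriers that lie 1.0 kcal/mol or less apart count as too close to call; every barrier below is an electronic energy in the gas phase; no structure is optimised anew for either level: the geometries are those of B3LYP-D3(BJ)/def2-SVP; the two barriers have one kind of zero: the separated molecules.

The pentafluorophenyl member's barrier stands at 15.5 kcal/mol and the 4-cyanophenyl member's at 14.8 kcal/mol at B3LYP-D3(BJ)/def2-SVP; with 0.7 kcal/mol between the two, the barriers are too close to call.

At B3LYP-D3(BJ)/def2-TZVP, the pentafluorophenyl member has a barrier of 20.2 kcal/mol and the 4-cyanophenyl member one of 18.9 kcal/mol: the 4-cyanophenyl member has the lower one, by 1.3 kcal/mol.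

The barriers move by +4.7 kcal/mol for the pentafluorophenyl member and by +4.1 kcal/mol for the 4-cyanophenyl member between B3LYP-D3(BJ)/def2-SVP and B3LYP-D3(BJ)/def2-TZVP; taken as the 4-cyanophenyl member's barrier less the pentafluorophenyl member's, the gap is -0.7 kcal/mol at B3LYP-D3(BJ)/def2-SVP and -1.3 kcal/mol at B3LYP-D3(BJ)/def2-TZVP, a move of 0.6 kcal/mol.

Among 178 counted pairs that 125 reactions of the class form, a gap moves by 0.4 kcal/mol in the median where a barrier moves by 4.0 kcal/mol (sizes alone), and by 0.9 kcal/mol or less in eight pairs of ten; among the 128 pairs with a called gap at B3LYP-D3(BJ)/def2-SVP the order is the same at B3LYP-D3(BJ)/def2-TZVP for 116, the other way round for 1 and too close to call for 11; this pair is one of those counted.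

Turning to a further pair of the class, carry the gap over from B3LYP-D3(BJ)/def2-SVP to B3LYP-D3(BJ)/def2-TZVP unchanged and allow 0.9 kcal/mol, which covers eight cases of ten; a barrier by itself moves by 4.0 kcal/mol in the median, at least twice as far as a gap (0.4 kcal/mol); how true either level is lies outside these numbers.

This pair's gap moves by 0.6 kcal/mol, within the 0.9 kcal/mol that eight of ten keep; and an order that cannot be called at B3LYP-D3(BJ)/def2-SVP is called at B3LYP-D3(BJ)/def2-TZVP: the lower barrier is the 4-cyanophenyl member's.

How often such an estimate holds was counted on some computed cases of the class; for further cases it may hold less often.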